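Let us begin at the reactant end of the path, with every bond of the ring in place: `N#C[C:1]1(C#N)[CH2:8][N:5]1c1ccc(Br)cc1`. What do you see in it? A ring of three atoms, C1, C8 and N5. C1 carries two cyano groups, C8 is a methylene carbon with its two hydrogens, and N5 carries the bromophenyl group. Now put the other side of the arrow next to it, and you have the whole step: `N#C[C:1]1(C#N)[CH2:8][N:5]1c1ccc(Br)cc1>>N#C[C-:1](C#N)[N+:5](c1ccc(Br)cc1)=[CH2:8]`. The step drawn here, read from left to right, is a ring opening of an aziridine to an azomethine ylide.

What must change? Compare the two sides atom by atom. On the left C1 and C8 are bonded; on the right they are apart, so C1-C8 breaks. On the left N5 and C8 share a single bond; on the right they share a double bond, so N5-C8 rises to a double bond. That leaves a drawing with a formal positive charge on N5 and a formal negative charge on C1, and the three-membered ring is gone. The cyano groups stay on C1, and the bromophenyl group stays on N5. So you know what has to change. What you have still to find out is where on the path it happens and what it costs.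

Two conventions come in here, for everything that carries a number. Barriers are counted from the minimum at the reactant end of the path; unless something else is named they are given in electronic energy, in the gas phase, at B3LYP-D3(BJ)/def2-SVP. Also, by bond order is meant the Wiberg bond order in the IAO basis.

How many stages does the path pass through? The path has a single stage. Now fix your eye on C1-C8, the bond we will follow, and on the energy beside it. 1% into the stretch of the path in which the bonds change, the electronic energy at B3LYP-D3(BJ)/def2-SVP in the gas phase stands at 8.7 kcal/mol above the minimum at the reactant end of the path; C1-C8 is 1.59 Å long (bond order 0.87). Where does the change in C1-C8 reach its midpoint? C1-C8 is half changed at 58% of the stretch of the path in which the bonds change. And the saddle point, where on the path do you find it? The transition state comes at 64% of that stretch. How does it sit between the two ends? Judged by how far the bond changes have come, the transition state is central. How high is the barrier you have to cross? The calculation finds a barrier in electronic energy above the minimum at the reactant end of the path at B3LYP-D3(BJ)/def2-SVP in the gas phase that comes to 24.5 kcal/mol. Right beside it stands a barrier in electronic energy above the minimum at the reactant end of the path at ωB97M-V/def2-TZVP//B3LYP-D3(BJ)/def2-SVP in the gas phase that comes to 32.6 kcal/mol.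

Come back to C1-C8 once more, on the other side of the saddle point. 98% into the stretch of the path in which the bonds change, the electronic energy at B3LYP-D3(BJ)/def2-SVP in the gas phase stands at 20.2 kcal/mol above the minimum at the reactant end of the path; C1-C8 is 2.19 Å long (bond order 0.27). At 98% of that stretch the path is not yet at its end: the energy there lies 21.2 kcal/mol above the minimum at the product end of the path. For the step as drawn, the calculation gives a -1.0 kcal/mol reaction energy in electronic energy between the minima at the two ends of the path at B3LYP-D3(BJ)/def2-SVP in the gas phase. B3LYP-D3(BJ)/def2-SVP puts this step's reaction energy too low: on the same geometries ωB97M-V/def2-TZVP gives +7.1 kcal/mol. In electronic energy the step is therefore uphill, not downhill.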